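`[CH:6]#[N+:9][NH-:1].Clc1cccc(C[C:7]#[CH:5])c1`

The ring in which the bonds change has five atoms, N1, N9 and C6 from one molecule and C5 and C7 from the other: `[CH:6]#[N+:9][NH-:1].Clc1cccc(C[C:7]#[CH:5])c1>>Clc1cccc(C[c:7]2[nH:1][n:9][cH:6][cH:5]2)c1`. One molecule is a chain of three atoms. C6 carries one hydrogen and is drawn with a triple bond to N9, which bears the positive charge; N9 is singly bonded to N1, which carries one hydrogen and the negative charge. The other molecule is a chlorobenzene with a side chain. A methylene group stands on the benzene ring, with one ring carbon between it and the chlorine, and leads to C7. C7 is joined by a triple bond to C5, the end of the side chain, which carries one hydrogen. Two new bonds form, C6-C5 and N1-C7, joining the ends of the three-atom chain to the ends of the triple bond. C6-N9 and C5-C7 each drop to a double bond. What is new in the product is an uncharged ring of five atoms: C5, C6 and N1 each bear a hydrogen, N9 bears none, and C7 bears the methylene group.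

A card (a summary in numbers, counted over reactions of one class) of this reaction's class rests on 30 reactions that we have computed ourselves; each is, as drawn, a 1,3-dipolar cycloaddition of a nitrile imine to an alkyne; they all pair a nitrile imine with a terminal alkyne; the card takes, of each reaction, the path that bonds the substituted carbon of the alkyne to the nitrogen end of the dipole. All energies here are electronic, at ωB97M-V/def2-TZVP//B3LYP-D3(BJ)/def2-SVP in the gas phase, and a barrier is measured from the separated molecules. The barriers on the card centre on a median of 6.0 kcal/mol and, for eight of ten, stay between 1.4 kcal/mol and 8.8 kcal/mol. The card checks itself: one member is left out and estimated by the median of the rest, and so each in turn; the mean miss is 2.5 kcal/mol, and for 47% of the members the estimate comes within two kcal/mol. Without this reaction in the count the card's median, its estimate, is 6.0 kcal/mol. Calculated, this reaction's barrier is 7.7 kcal/mol. This barrier lies inside the span in which eight of ten of the card's barriers lie. By 1.7 kcal/mol the estimate is too low: a miss smaller than the card's mean error, 2.5 kcal/mol. At the saddle point, C6-C5 measures 2.24 Å to 2.35 Å in eight of ten of the card's reactions, 2.29 Å by the card's estimate and 2.30 Å in the calculation; N1-C7 measures 2.45 Å to 2.70 Å in eight of ten of the card's reactions, 2.62 Å by the card's estimate and 2.45 Å in the calculation.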